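The bonds of this step change in a ring of five reacting atoms at the transition state, and the reaction as drawn is `COC(=O)[C:3](C#N)=[N+:1]=[N-:5].CCO[C:2]#[CH:6]>>CCO[C:2]1=[CH:6][C@@:3](C#N)(C(=O)OC)[N:1]=[N:5]1`. Three of the five atoms come from the diazo compound `COC(=O)[C:3](C#N)=[N+:1]=[N-:5]`: C3, N1 and N5, a chain in that order. C3 carries a cyano group and a methyl ester group and is joined by a double bond to N1. N1 bears the formal positive charge, and N5, at the end of the chain, bears the formal negative charge. The other two atoms come from the alkyne `[CH:6]#[C:2]OCC`: C2, which carries the ethoxy group through its oxygen, and C6, which carries a hydrogen. C2 and C6 are joined by a triple bond. Which end meets which? The product `CCO[C:2]1=[CH:6][C@@:3](C#N)(C(=O)OC)[N:1]=[N:5]1` shows it as drawn: the carbon with the cyano and ester groups is attached to the carbon with the hydrogen, and the terminal nitrogen to the carbon with the ethoxy group. In labels, C3-C6 forms and N5-C2 forms, so two new bonds link the two molecules and close a ring. C3-N1 drops to a single bond. C6-C2 is a double bond in the product as drawn, in place of the triple bond. N1-N5 is drawn as a double bond on both sides of the arrow. The product bears no formal charges. C3 ends with four different neighbours: the cyano carbon, the ester carbon, N1 and C6. The ethoxy group stays on C2 and the hydrogen on C6, and the bonds within the cyano and ester groups are absent from the list of changes. In the transition state between the two sides, the ester carbonyl group is s-trans to the reacting C3-N1 double bond.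

Each number in a solvent rests on single points at the gas-phase geometries, in electronic energy at B3LYP-D3(BJ)/def2-SVP, and is set against the gas phase; the barrier is counted from the complex of the two partners; up to 0.5 kcal/mol counts as about the same. The calculation gives this step a barrier of 23.9 kcal/mol in the gas phase. For acetonitrile, the conductor-like model raises the barrier by 2.0 kcal/mol; SMD raises it by 1.5 kcal/mol. For toluene, the conductor-like model raises the barrier by 1.0 kcal/mol; SMD raises it by 0.3 kcal/mol: the second counts as about the same as in the gas phase. Of the two solvents in the conductor-like model, acetonitrile gives the higher barrier, by 1.0 kcal/mol. Charges are IAO charges. The labelled atoms are C3, N1 and N5 of the diazo compound and C2 and C6 of the alkyne, and the bonds that change at them are C3-C6, N5-C2, C3-N1, C6-C2 and N1-N5; the last is drawn as a double bond on both sides, but its computed bond order changes. Signs aside, the labelled atoms bear 0.23 e less charge at the transition state than at the reactant end of the path. Of every 100 steps computed alike whose labelled atoms bear over 0.10 e less charge, signs aside, at the transition state, acetonitrile in the conductor-like model lowers the barrier in 31, leaves it about the same in 36 and raises it in 33: this step is one of the 33 with the higher barrier; in SMD acetonitrile raises this step's barrier.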